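`CC/[CH:7]=[N+:8](\C)[CH2-:3].C[C:5](C)=[CH2:2]`

Five atoms make up the ring in which the bonds change: C7, N8, C3, C5 and C2, in that order around it. Write the reaction down straight away: `CC/[CH:7]=[N+:8](\C)[CH2-:3].C[C:5](C)=[CH2:2]>>CC[C@H:7]1[N:8](C)[CH2:3][C:5](C)(C)[CH2:2]1`. As drawn, from left to right, this step is a 1,3-dipolar cycloaddition of an azomethine ylide to an alkene.

Reading the ylide, `CC/[CH:7]=[N+:8](\C)[CH2-:3]`: C7 carries the ethyl group and one hydrogen and stands double-bonded to N8. N8 bears a methyl group and the formal positive charge. C3 is the methylene end on N8, and it bears the formal negative charge, so the molecule is neutral overall. Reading the alkene, `C[C:5](C)=[CH2:2]`: C2 is the bare methylene end, double-bonded to C5, and C5 carries two methyl groups.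

Which atoms join is fixed by the drawing. Two bonds form, C7-C2 and C3-C5. C7-N8 drops to a single bond, and C2-C5 drops to a single bond. The product, `CC[C@@H:7]1[CH2:2][C:5](C)(C)[CH2:3][N:8]1C`, holds one ring of five members, four carbons and one nitrogen, with no formal charge left anywhere. In it N8 keeps its methyl group, C7 keeps the ethyl group, and C5 keeps both methyl groups, now as a carbon with four carbon neighbours.

Conventions for all the numbers below: what follows is electronic energy at B3LYP-D3(BJ)/def2-SVP in the gas phase, with each barrier counted from the complex of the two partners, wherever nothing else is named. The bond orders are of Wiberg's kind, in the IAO basis.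

The pairs to watch are C7 with C2 and C3 with C5. Once 25% of the stretch of the path in which the bonds change lies behind, the electronic energy at B3LYP-D3(BJ)/def2-SVP in the gas phase has come to 2.5 kcal/mol above the complex of the two partners; C7-C2 measures 2.58 Å (bond order 0.18), C3-C5 measures 2.59 Å (0.18).

Where does the transition state lie? The transition state comes at 30% of the stretch of the path in which the bonds change. And how does that place read by the bond orders of the two new bonds? Early or late is judged here by the bond orders: on average the two forming bonds have come 21% of their way at the transition state (early under 40%, late over 60%), which makes it early; the place on the way, in per cent of the stretch, is a second measure.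

How high is the saddle point, then? The calculation finds a 2.6 kcal/mol barrier above the complex of the two partners, in electronic energy at B3LYP-D3(BJ)/def2-SVP in the gas phase. Right beside it stands a 4.1 kcal/mol barrier above the complex of the two partners, in electronic energy at ωB97M-V/def2-TZVP//B3LYP-D3(BJ)/def2-SVP in the gas phase. The path has a single stage.

On the other side of the saddle point, back to the atoms C7 and C2, C3 and C5. Once 99% of the stretch of the path in which the bonds change lies behind, the electronic energy at B3LYP-D3(BJ)/def2-SVP in the gas phase has come to 47.7 kcal/mol below the complex of the two partners; C7-C2 measures 1.74 Å (bond order 0.92), C3-C5 measures 1.67 Å (0.91). The point at 99% of that stretch is not the path's end: its energy stands 12.1 kcal/mol above the minimum at the product end of the path. The calculation has a reaction energy that comes to -59.8 kcal/mol between the minima at the two ends of the path, in electronic energy at B3LYP-D3(BJ)/def2-SVP in the gas phase. This step's reaction energy is better taken from ωB97M-V/def2-TZVP, which on the same geometries gives -67.7 kcal/mol.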